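How high is the barrier for this ring to fold? I turn to the drawing. `CCOC(=O)c1[nH]c2cc(Cl)ccc2c1/C=N/N[C:6](=O)[C@@H:1]1[CH2:3][O:2][CH2:5][CH2:4][O:7]1` The neural network potential OrbMol v2 provided structures and energies. I read it from the left. An indole carries a chlorine on its benzene ring and an ethyl ester on the carbon beside its ring nitrogen. From the neighbouring carbon a hydrazone chain runs out to the carbonyl carbon C6. C6 sits on C1. C1 belongs to the ring C1-C3-O2-C5-C4-O7, and that ring is the part that moves. O7 and C3 flank C1, and the drawing fixes its configuration. Everything else rides along as a passenger on C1. What does the drawing leave open? Where does C6 stand at the start? What shape does the ring reach at the end? How far does its pucker go? The step is a 1,4-dioxane ring moving out of its chair. The chair is the one in which C6 on C1 is equatorial. A chair stands at the start and a boat-like form at the end. The ring's puckering amplitude moves from 0.56 Å through 0.58 Å at the top to 0.69 Å. Counting starts at the starting minimum, with gas-phase electronic energy. I start in the chair and face a climb of 9.5 kcal/mol to the saddle point. The path started from one starting conformer. In the boat-like form I find a barrier of 2.3 kcal/mol for the way back. The potential imitates ωB97M-V in def2-TZVPD. Counted from the start, the final form is 7.2 kcal/mol higher. The inverted chair lies beyond this step and was not calculated.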